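The bonds to be made and broken stand in the drawn reaction, `CS[C:1](=[S:4])[O:2][c:5]1cccc(C(=O)C(F)(F)F)c1>>CS[C:1]([S:4][c:5]1cccc(C(=O)C(F)(F)F)c1)=[O:2]`: C5-S4 forms and C5-O2 breaks. C5 is the ring carbon that carries the oxygen on the left of the arrow and the sulfur on the right. O2 and S4 both sit on C1, which also bears the methylthio group, and C1 stays bonded to each of them on both sides of the arrow. Across the step, O2-C1 rises to a double bond and C1-S4 drops to a single bond. The ring also carries a carbonyl group with a trifluoromethyl group on it, meta to C5, and this group stands unchanged on both sides.

The step drawn here, read from left to right, is a 1,3 shift of an aryl group from oxygen to sulfur in O-aryl thiono compounds.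

Where do the structures of the path come from? The saddle point and the minima on both sides were optimised at B3LYP-D3(BJ)/def2-SVP, in gas phase. Every other level in this text is a single point on those structures.

How high does the saddle point stand at the level of the optimisation, and how does the step end there? Unless the sentence names something else, read every energy as electronic energy at B3LYP-D3(BJ)/def2-SVP in the gas phase and every barrier as measured from the reactant at its lowest located minimum. The calculation finds a barrier that comes to 39.4 kcal/mol in electronic energy above the reactant at its lowest located minimum at B3LYP-D3(BJ)/def2-SVP in the gas phase. The step ends with a -13.2 kcal/mol reaction energy in electronic energy between the reactant and the product, each at its lowest located minimum at B3LYP-D3(BJ)/def2-SVP in the gas phase.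

How far does the barrier differ from level to level? The next level to ask is B3LYP/6-31G(d). Its single points yield a barrier that comes to 38.8 kcal/mol in electronic energy above the reactant at its lowest located minimum at B3LYP/6-31G(d)//B3LYP-D3(BJ)/def2-SVP in the gas phase. For the two ends of the step, the same single points yield a -12.8 kcal/mol reaction energy in electronic energy between the reactant and the product, each at its lowest located minimum at B3LYP/6-31G(d)//B3LYP-D3(BJ)/def2-SVP in the gas phase. Going from B3LYP-D3(BJ)/def2-SVP to B3LYP/6-31G(d)//B3LYP-D3(BJ)/def2-SVP, in electronic energy in the gas phase, moves the barrier, counted from the reactant at its lowest located minimum, by 0.6 kcal/mol: the two values count as about the same.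

What remains is a level with the same basis set under another name of method: what does M06-2X/6-31G(d) make of this saddle point? Here the single points come to a barrier that comes to 44.4 kcal/mol in electronic energy above the reactant at its lowest located minimum at M06-2X/6-31G(d)//B3LYP-D3(BJ)/def2-SVP in the gas phase. The two ends of the step stand apart by a -11.6 kcal/mol reaction energy in electronic energy between the reactant and the product, each at its lowest located minimum at M06-2X/6-31G(d)//B3LYP-D3(BJ)/def2-SVP in the gas phase. Going from B3LYP-D3(BJ)/def2-SVP to M06-2X/6-31G(d)//B3LYP-D3(BJ)/def2-SVP, in electronic energy in the gas phase, raises the barrier, counted from the reactant at its lowest located minimum, by 5.0 kcal/mol.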